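The carbon-carbon double bond of the reactant `N/[C:9](O)=[C:3](\N)N[CH:8]=O` joins C9, which bears an amino group and a hydroxyl group, to C3, which bears an amino group and a nitrogen carrying a formyl group; the reaction as drawn is `N/[C:9](O)=[C:3](\N)N[CH:8]=O>>N[C@@H:9](O)[C@:3]1(N)N[C:8]1=O`. The steps classed with this one are steps that start from one molecule, taken from a public data set and computed anew; they share one pattern of bonds with it: a carbon-carbon bond forms, a carbon-hydrogen bond forms, a carbon-hydrogen bond breaks and a carbon-carbon double bond becomes a single bond. The class takes in which changing bonds share an atom and leaves out all else in a structure; in size the members go up to 9 non-hydrogen atoms. The formyl carbon C8 stands one nitrogen away from C3 and bears the carbonyl oxygen and H8, so the atoms that react lie on both sides of that nitrogen. Atom H8 passes from the formyl carbon to the far alkene carbon: C8-H8 breaks and C9-H8 forms in the same step. The formyl carbon also gains a bond to its neighbouring alkene carbon, as the new bond C3-C8 forms, and C9-C3 drops to a single bond. At the saddle point the reacting atoms C3, C8, C9 and H8 form a ring of four atoms. New in the product `N[C@@H:9](O)[C@:3]1(N)N[C:8]1=O` is a three-membered ring of C3, the nitrogen and C8, with the carbonyl group in the ring at C8. C3 now bears the ring nitrogen, C8, C9 and its amino group, and C9 bears the former H8 beside its amino and hydroxyl groups. Counted from the minimum at the reactant end of the path: electronic energies, gas phase, geometries from B3LYP-D3(BJ)/def2-SVP throughout. This step's barrier is 91.7 kcal/mol at B3LYP/def2-SVP and 91.3 kcal/mol at B3LYP-D3(BJ)/def2-SVP: it moves by -0.4 kcal/mol. The 53 steps of its class computed alike show +0.1 kcal/mol in the median for that change, eight of ten between -0.6 kcal/mol and +0.7 kcal/mol: this step lies inside that span. The class's median move is small, +0.1 kcal/mol, so it is the allowance that counts; take the barrier at B3LYP/def2-SVP of a next step computed alike and add the median of its class; the barrier at B3LYP-D3(BJ)/def2-SVP should lie within 0.7 kcal/mol of that: of the steps counted, eight of ten or more bear that out. With nothing added this step's barriers at B3LYP/def2-SVP and at B3LYP-D3(BJ)/def2-SVP lie 0.4 kcal/mol apart; the class's median added gives a sum of 91.8 kcal/mol, 0.5 kcal/mol away: within the allowance; here the barrier at B3LYP/def2-SVP taken as it is lies nearer than the sum. This step is itself among the 53 steps counted.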